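Student: When somebody quotes "the barrier" of this rearrangement, which number is meant?

Tutor: Look at the molecule before any number. The reactant `c1cc(/[CH:4]=[CH:9]/[O:7][CH2:8][CH:1]=[CH2:5])ccn1` has an oxygen atom, O7, between two unsaturated arms. On one side stands the double bond C4-C9, with C9 on the oxygen and C4 carrying the pyridine ring. On the other side stands the methylene carbon C8, then C1, then the unsubstituted methylene end C5. To reach the aldehyde `c1cc([C@@H:4]([CH2:5][CH:1]=[CH2:8])[CH:9]=[O:7])ccn1`, C4-C5 forms and O7-C8 breaks. C9-O7 rises to a double bond and C4-C9 drops to a single bond. In the allyl arm C8-C1 rises to a double bond and C1-C5 drops to a single bond. At the transition state the reacting atoms form a ring of six atoms, in the boat shape.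

From the structures alone, the forecaster reasoned that the pyridine ring on C4 would steady the transition state. It thought that conjugation lost from the reactant would offset part of that help. The boat shape was expected to cost extra over a chair, so the forecaster expected a barrier above that of an unsubstituted chair case. For the reaction energy, the forecaster argued that trading the enol ether for an aldehyde should release energy, and that the lost conjugation of the ring with the double bond should take a little of it back.

Now a convention is needed: unless something else is named, an energy here is an electronic energy at ωB97M-V/def2-TZVP on geometries from B3LYP-D3(BJ)/def2-SVP in the gas phase, and a barrier is counted from the reactant at its lowest located minimum. For the climb from reactant to saddle point the calculation finds a 36.0 kcal/mol barrier in electronic energy above the reactant at its lowest located minimum at ωB97M-V/def2-TZVP//B3LYP-D3(BJ)/def2-SVP in the gas phase. On that height, the blind forecast of 32.0 kcal/mol for the barrier in electronic energy above the reactant at its lowest located minimum at ωB97M-V/def2-TZVP//B3LYP-D3(BJ)/def2-SVP in the gas phase was 4.0 kcal/mol too low. The blind forecast of -15.0 kcal/mol for the reaction energy in electronic energy between the separate, relaxed molecules of the two sides at ωB97M-V/def2-TZVP//B3LYP-D3(BJ)/def2-SVP in the gas phase was 0.4 kcal/mol too high, which counts as a hit.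

That number is one of several for the same saddle point. Zero-point energy is the vibrational energy that a molecule keeps even in its lowest vibrational state. With it included, going from electronic energy to electronic energy with zero-point energy at B3LYP-D3(BJ)/def2-SVP in the gas phase lowers the barrier, counted from the reactant at its lowest located minimum, by 1.8 kcal/mol. One kind of energy further, going from electronic energy to enthalpy at B3LYP-D3(BJ)/def2-SVP in the gas phase lowers the barrier, counted from the reactant at its lowest located minimum, by 2.1 kcal/mol. With the thermal and entropy terms in the harmonic treatment, the same saddle point stands at a 35.4 kcal/mol barrier in free energy (harmonic, 1 atm) above the reactant at its lowest located minimum at ωB97M-V/def2-TZVP//B3LYP-D3(BJ)/def2-SVP in the gas phase. Treating the low modes after Grimme yields a 35.0 kcal/mol barrier in free energy (low modes after Grimme, 1 atm) above the reactant at its lowest located minimum at ωB97M-V/def2-TZVP//B3LYP-D3(BJ)/def2-SVP in the gas phase. Changing the standard state of the harmonic value leaves us with a 35.4 kcal/mol barrier in free energy (harmonic, 1 M) above the reactant at its lowest located minimum at ωB97M-V/def2-TZVP//B3LYP-D3(BJ)/def2-SVP in the gas phase.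

The starting point of the count is the remaining choice. The optimised path has a 36.0 kcal/mol barrier in electronic energy above the minimum at the reactant end of the path at ωB97M-V/def2-TZVP//B3LYP-D3(BJ)/def2-SVP in the gas phase.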